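Start with the groups on the reacting atoms of this step, as drawn: `N#CC[C:6]#[N+:3][S-:9].c1csc([CH:5]=[O:8])c1>>N#CC[C:6]1=[N:3][S:9][O:8][C@@H:5]1c1cccs1`.

As drawn, from left to right, this step is a 1,3-dipolar cycloaddition of a nitrile sulfide to a carbonyl group. This way round is one of two ways in which these two partners could add; calculation alone does not settle which way such partners take in an experiment.

What do you see on the left? One partner, `N#CC[C:6]#[N+:3][S-:9]`, is the nitrile sulfide: a chain of C6, N3 and S9, with a triple bond C6-N3, a formal plus charge on N3 and a formal minus charge on S9. Its C6 carries a methylene group, and that methylene group carries a cyano group. The other partner, `c1csc([CH:5]=[O:8])c1`, is an aldehyde: C5 is double-bonded to O8, bears one hydrogen, and is joined to a thiophene ring at the ring carbon next to the ring sulfur. And the right side? The product, `N#CC[C:6]1=[N:3][S:9][O:8][C@@H:5]1c1cccs1`, has a five-membered ring of C6, N3, S9, O8 and C5. Which bonds are new? Two bonds form, C6-C5 and S9-O8. Which are gone? None breaks outright: C5-O8 drops to a single bond, and C6-N3, drawn triple on the left, is a double bond on the right. You will also see that the formal charges are gone from N3 and S9. C5 is now a stereocentre, drawn with one configuration, carrying hydrogen, the thiophene ring, O8 and C6.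

Electronic energies in the gas phase are used throughout; the geometries come from B3LYP-D3(BJ)/def2-SVP and stay the same at both levels; reaction energies are differences between the separate, relaxed molecules of the two sides. This step's reaction energy reads -16.2 kcal/mol at B3LYP-D3(BJ)/def2-SVP and -17.5 kcal/mol at B3LYP-D3(BJ)/def2-TZVP: a shift of -1.3 kcal/mol. Among the 63 steps counted for this class, the median shift is +2.9 kcal/mol and eight of ten fall between +2.2 kcal/mol and +3.5 kcal/mol; this step is not among those counted; it lies under that span. As to a further step of the class, the reaction energy at B3LYP-D3(BJ)/def2-TZVP is estimated as the one at B3LYP-D3(BJ)/def2-SVP plus 2.9 kcal/mol, usually to within 0.7 kcal/mol, that span's farthest reach from its median; the margin tells how well the one level can stand in for the other in this class, not how accurate either is. Worked on this step, -16.2 kcal/mol plus 2.9 kcal/mol makes -13.3 kcal/mol, where B3LYP-D3(BJ)/def2-TZVP gives -17.5 kcal/mol, a gap of 4.2 kcal/mol, outside the margin.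

How often such an estimate holds was counted on some computed cases of the class; for further cases it may hold less often.

On the same geometries the more reliable ωB97M-V/def2-TZVP gives this step a reaction energy of -28.4 kcal/mol.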